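Student: What can I read off the drawings of these two reactions, and what does the calculation then say of each?

Tutor: `[H]/[N:10]=[CH:8]/[O:2][CH2:1][CH:12]=[O:11]>>[O:11]1[C@@H:12]([NH:10][CH:8]=[O:2])[CH2:1]1` is the first reaction. In it N10-C12 forms, C1-O11 forms, and O2-C1 breaks. `O=[C:9]=[N:7]O.O=[c:6]1[nH][c:3]1=O>>O=[C:9]1[N:7](O)[C:3](=O)N[C:6]1=O` is the second reaction. There C6-C9 forms, N7-C3 forms, and C6-C3 breaks. Each drawing has two bonds that form and one bond that breaks, and that count is where the patient reading starts.

Take the first reaction's one starting molecule, `[H]/[N:10]=[CH:8]/[O:2][CH2:1][CH:12]=[O:11]`, and walk along it from end to end. N10 is an imine nitrogen: it bears one hydrogen and is doubly bonded to C8. C8 carries a hydrogen of its own and a single bond to O2. O2 is an oxygen with two carbon neighbours, and it links C8 to the methylene carbon C1. C1 is joined to C12, the carbon of an aldehyde group, and C12 is doubly bonded to O11. The molecule is an open chain, with a nitrogen at one end and a carbonyl oxygen at the other.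

Now the changes in that chain. N10-C12 forms between the nitrogen end and the aldehyde carbon. C1-O11 forms between the methylene carbon and the oxygen that was the aldehyde's. O2-C1 breaks, and the methylene carbon leaves the oxygen that held it. Three further bonds change their drawn order. C12-O11 drops to a single bond, C8-O2 rises to a double bond, and N10-C8 drops to a single bond. The product `[O:11]1[C@@H:12]([NH:10][CH:8]=[O:2])[CH2:1]1` is a three-membered ring of O11, C12 and C1, one oxygen and two carbons. C12 is drawn as a stereocentre and bears a formamide group: N10 with its hydrogen kept, then C8 with its own hydrogen, then O2 as the carbonyl oxygen. The imine, the aldehyde and the link from oxygen to methylene are gone; the small ring and the amide are new. At the saddle point the reacting atoms form a ring of six atoms.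

The second reaction starts from two molecules. `O=[C:9]=[N:7]O` is a short chain: C9 is doubly bonded to an oxygen on one side and to N7 on the other, and N7 bears a hydroxyl group. `O=[c:6]1[nH][c:3]1=O` is a three-membered ring of C6, C3 and a nitrogen that bears a hydrogen. C6 and C3 are bonded to each other, and each carries one oxygen outside the ring. C6-C3 breaks, and the small ring opens between its two carbons. C6-C9 forms and N7-C3 forms, and C9 and N7 enter the opening. N7-C9 drops to a single bond. The product `O=[C:9]1[N:7](O)[C:3](=O)N[C:6]1=O` is a five-membered ring that runs from C9 to N7, to C3, to the nitrogen with its hydrogen, to C6 and back to C9. C9, C3 and C6 each carry an oxygen outside the ring, and N7 keeps its hydroxyl group. At the saddle point the reacting atoms form a ring of four atoms.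

Read side by side, the drawings have things in common. Each reaction makes one bond from a carbon to a nitrogen, each ends in one molecule that holds a ring, and each keeps every hydrogen on the atom that bore it at the start. They part in other respects. The other new bond joins carbon to oxygen in the first reaction and carbon to carbon in the second reaction. The bond that breaks is a carbon-oxygen bond in the first reaction and a carbon-carbon bond in the second reaction. The first reaction builds a three-membered ring, and the second reaction takes one apart to build a five-membered ring.

Counting what goes in, two molecules go into the second reaction, one into the first reaction; in neither is a hydrogen among the atoms whose bonds form or break. The level is ωB97M-V/def2-TZVP on geometries from B3LYP-D3(BJ)/def2-SVP in the gas phase throughout; the first reaction's barriers are counted from the minimum at the reactant end of the path, the second's from the separated molecules. Zero-point and thermal terms come from a frequency calculation at B3LYP-D3(BJ)/def2-SVP, at 298.15 K. The barrier of the first reaction, kind by kind, in kcal/mol: 45.4 (electronic energy), 44.6 (with zero-point energy), 44.0 (enthalpy), 45.6 (free energy, harmonic, 1 atm), 45.4 (free energy, low modes after Grimme, 1 M). For the second reaction, in kcal/mol: 30.6 in electronic energy, 31.3 with zero-point energy, 30.6 as an enthalpy, 43.2 as a free energy (harmonic, 1 atm), 41.6 as a free energy (low modes after Grimme, 1 M). At 298.15 K a move of the standard state from 1 atm to 1 M takes 1.9 kcal/mol (RT ln 24.46) off a free-energy barrier where two molecules become one saddle point, as in the second reaction; where one species goes in, as in the first reaction, it changes nothing. The low modes' treatment after Grimme moves the first reaction's barrier by about -0.2 and the second's by about +0.2 kcal/mol in the last step, apart from the standard state.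

For the open chain and for the pair of molecules, the calculation finds that the first reaction's barrier is the higher in both: by 14.8 kcal/mol in electronic energy and by 3.8 kcal/mol in free energy (low modes after Grimme, 1 M), a gap narrower by 11.0 kcal/mol. At the two computed saddle points, from enthalpy to free energy (harmonic, 1 atm) the second reaction's barrier shifts by +12.6 and the first reaction's by +1.6 kcal/mol; 11.0 kcal/mol lies between the two steps, and the higher one is the second reaction's. The first reaction: translation 0.0, rotation +0.2, vibrations +1.4 kcal/mol: together the step of +1.6 kcal/mol from enthalpy to free energy (harmonic, 1 atm). Of the second reaction's step of +12.6 kcal/mol from enthalpy to free energy (harmonic, 1 atm), translation gives +10.8, rotation +5.1, the vibrations -3.3 kcal/mol. Where two molecules are one structure at the saddle point and where one molecule is still one structure at its own, translation and rotation, the motion of whole molecules, move the second reaction's barrier by +15.9 and the first reaction's by +0.2 kcal/mol: in the second reaction the vibrations give back a part of what the lost motion costs. Here, as in 100 of 100 pairs of this kind, the reaction from two molecules has the higher step from enthalpy to free energy. Where two molecules must meet, the saddle point has less freedom of motion than the separate molecules; the entropy lost, times the temperature, adds to the free-energy barrier. Next to other computed reactions of one molecule, +1.6 kcal/mol is the first reaction's step from enthalpy to free energy (harmonic, 1 atm); the 117 reactions from one molecule, with no hydrogen among the atoms whose bonds form or break, whose changing bonds close a ring of six, have a median of +0.6, with the first tenth at -1.3 and the last at +2.1 kcal/mol: it lies between the two tenths. Turning to the pair of molecules, among the 346 reactions from two molecules, with no hydrogen among the atoms whose bonds form or break, whose changing bonds close a ring of four, the step from enthalpy to free energy (harmonic, 1 atm) has a median of +13.6 and its first and last tenth at +12.3 and +14.9 kcal/mol: the second reaction's, +12.6 kcal/mol, lies between these two tenths.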